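Let us begin with what the forecaster could see, and what it could not. It saw the structures, the bonds that change, the level, the medium and the question. It saw no number from the calculation. You get the same view now: `c1ccccc1-c1ncc(/C=C2\[CH:2]=[C:5]([CH2:7])c3c2ccc(F)c3)cn1.O(C)C([CH:4]=[CH2:6])=O>>[CH2:6]([CH:4]C(OC)=O)[CH2:7][C:5]1c2c(/C(=C/c3cnc(-c4ccccc4)nc3)[CH:2]=1)ccc(c2)F`.

The drawing shows an attack of a carbon radical on an alkene bearing an acceptor group.

What can you read off the drawing? In the substrate, the unpaired electron sits on C7, a methylene carbon attached to C5, and C5 is double-bonded to C2. The remainder of that molecule is a fluorinated fused ring system and a pyrimidine ring bearing a phenyl group. In the methyl acrylate, C6 is the terminal methylene carbon, and C4 is the carbon bearing the ester group. C7-C6 forms, C6-C4 drops to a single bond, and the product carries its unpaired electron on C4.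

So how high should the barrier be? The forecaster reasoned that the spin on C7 spreads through the conjugated rings, so the radical should be unreactive. It argued that addition would give up this delocalisation. In exchange, the forecaster expected only the stabilisation of a radical next to the ester. It reasoned that a sigma bond replacing a pi bond would make the step only mildly exothermic. The transition state should then be moderately late. The forecaster also pictured the flat substrate attracted to the methyl acrylate in close contact, and it assumed that much of this contact would be lost on turning to attack. It judged a benzyl-type radical adding to acrylate to be a fair yardstick, and it reasoned that delocalisation and lost contact would raise that barrier. And the forming bond? The forecaster expected it to be slightly shorter than for reactive alkyl radicals.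

Turn now to the calculation: gas-phase electronic energy is meant, measured from the partners' complex. OrbMol v2 (a neural network potential) gave both geometries and energies.

How high does the barrier lie, then? The computation shows a 17.3 kcal/mol barrier. The blind forecast of 16.0 kcal/mol for the barrier ended up 1.3 kcal/mol too low. For the step as a whole, there is a reaction energy of -6.4 kcal/mol between the two end minima. A single arrangement and conformer of the partners was followed, and a lower one may exist.

What do the bonds around the new one look like? On the methyl acrylate side you see C6-C4 measuring 1.33 Å at the reactant end, C6-C4 measuring 1.37 Å at the transition state and C6-C4 measuring 1.48 Å at the product end. On the substrate side the optimised structures have C5-C7 of length 1.35 Å at the path's start, C5-C7 measuring 1.41 Å at the transition state and C5-C7 measuring 1.49 Å at the path's product end. Next to that bond you find C5-C2 at 1.44 Å at the reactant end of the path, C5-C2 measuring 1.37 Å in the transition structure and C5-C2 measuring 1.35 Å at the product end of the path.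

And the new bond itself? The product side gives a C7-C6 length of 1.56 Å at the product end of the path. The saddle point has C7-C6 at 2.14 Å at the transition state. The guess of 2.24 Å for C7-C6 lay 0.10 Å too long. The potential was trained to match ωB97M-V/def2-TZVPD.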